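A: Take the bonds first. `[CoH:5]<-1(<-[C-]#[O+])(<-[P:2](C)(C)c2ccccc2)(<-[CH:1]([C@@]2(C[C@H](O)[C@@H]3[C@H](OC([C@H]3C)=O)[C@H]2C(CO)=C)C)=[CH2:4]1)<-[C-:3]#[O+]>>[Co:5](<-[P:2](C)(C)c1ccccc1)([CH2:4][CH2:1][C@]1([C@@H]([C@H]2OC([C@H]([C@@H]2[C@H](C1)O)C)=O)C(CO)=C)C)(<-[C-:3]#[O+])<-[C-]#[O+]`

B: C1-H5 forms while Co5-H5 and Co5-C1 turn into an agostic contact. In kind, the step is an insertion of an alkene into a cobalt-hydrogen bond that gives the linear alkyl.

A: What sits on the metal at the start?

B: At the start Co5 carries dimethylphenylphosphine and two carbon monoxide ligands. The same cobalt also carries H5 and the side-on alkene C1-C4, and C1 carries the quaternary ring carbon of a lactone-fused skeleton. At the start P2 stands beside H5 on Co5, and at the end it still stands beside H5. At the start the alkene lies across the line from Co5 to H5, and at the transition state it is still partly turned.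

A: Go on.

B: The coordinates and energies were taken from OrbMol v2, a neural network potential; OrbMol v2 aims to copy ωB97M-V/def2-TZVPD, and a small network trained at this level on similar steps corrected geometries and energies alike. The complex was taken as a singlet at all three points. One arrangement of the ligands was computed. No other reactive group of the molecule was tried.

A: The forecaster saw the structures, the type of step, the method and a remark on the start, and no number. The forecaster reasoned that insertion took a donor site from a saturated metal and left an electron-poor alkyl, so it expected an uphill or nearly neutral step unless a neighbouring carbon-hydrogen bond gave electrons back. It judged that the alkene had to turn before C1 could reach H5, and that the turn cost energy, as the alkene lost back-donation already shared with the strongly accepting carbon monoxide ligands and the quaternary ring carbon on C1 hindered the motion. It reasoned that this large substituent ended on the carbon receiving hydrogen while C4 stayed on cobalt, which kept the skeleton away from the metal and relieved some crowding in the product. It expected the phosphine to add crowding and also to enrich the metal, which helped the hydride move. It judged hydride migration easy, with the turn folded into a single climb to a compact transition state, and it settled on a moderate barrier and an end point a little above the start, with a weak agostic contact limiting the penalty. At the saddle point it expected H5 to stay near the metal and the hydrogen transfer to be fairly early.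

B: And what did the calculation give for the energies?

A: The scale is gas-phase electronic energy, from the first minimum. The step climbs a 7.4 kcal/mol barrier. The barrier comes from one starting conformer. On the barrier the forecaster offered 14.0 kcal/mol, which is 6.6 kcal/mol too high. Counted from the start, the final form is 2.9 kcal/mol lower. The forecast of 4.0 kcal/mol for end minus start ended up 6.9 kcal/mol too high. The product form then faces an activation barrier of 10.3 kcal/mol for the way back. The electronic energies hold no zero-point energy, and a hydrogen moves in this step.

B: And the bond lengths?

A: At the saddle point C1-H5 is 1.71 Å, in the product form 1.17 Å. On C1-H5 at the transition state the forecaster offered 1.70 Å, which is 0.01 Å too short. Co5-H5 stands at 1.49 Å in the transition structure, against 1.47 Å in the reactant form and 1.73 Å in the product form. The guess for Co5-H5 in the transition structure, 1.52 Å, ended up 0.03 Å too long. Co5-C1 passes from 2.09 Å through 2.13 Å in the transition structure to 2.22 Å. C1-C4 goes from 1.40 Å through 1.41 Å at the saddle point to 1.50 Å. At the transition state Co5-C4 is 2.04 Å, in the product form 1.95 Å. Co5-C3 is 1.81 Å in the reactant form, 1.77 Å in the transition state and 1.76 Å in the product form. The angle Co5-H5-C1 measures 83° in the transition state.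

B: And the final form?

A: At the end H5 and C1 are held by Co5 in an agostic contact, which the drawing leaves out. The earlier and later steps of the cycle were left out. The calculation did not choose which carbon ends on cobalt; the drawing set it.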